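A phenyl ring on a carbon next to sulfur and a trifluoromethyl group on the neighbouring alkene carbon are what a synthetic chemist picks out in this drawing: `O=[S:9]1(=O)[CH2:8][CH:2]=[C:4](C(F)(F)F)[C@H:5]1c1ccccc1>>O=[S:9]=O.FC(F)(F)/[C:4]([CH:2]=[CH2:8])=[CH:5]\c1ccccc1`. The step drawn here, read from left to right, is a cheletropic loss of sulfur dioxide from a 3-sulfolene to a diene.

The starting material is a single ring of five atoms: one sulfur and four carbons. S9 carries two oxygens, each drawn with a double bond, and is joined to the ring carbons C5 and C8. C5 bears the phenyl ring and one hydrogen and is a stereocentre, drawn with one definite configuration. C8 is a methylene carbon with two hydrogens. The ring double bond lies between C2 and C4; C2 has one hydrogen, and C4 bears the trifluoromethyl group and has no hydrogen.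

The product side has two separate molecules. One is sulfur dioxide, S9 with its two oxygens and no carbon partner. The other is an open chain of four carbons, running from a methylene end at C8 through C2 and C4 to C5, which keeps the phenyl ring. The C8-S9 and C5-S9 bonds break, and no pair of atoms is newly joined. C8-C2 rises to a double bond, C4-C5 rises to a double bond, and C2-C4 drops to a single bond. The stereocentre at C5 is gone. As drawn, the phenyl ring and the trifluoromethyl group stand on the same side of the C4-C5 double bond.

Each reaction energy is taken between the separate, relaxed molecules of the two sides; both levels are run on one set of geometries, from B3LYP-D3(BJ)/def2-SVP; the comparison is of electronic energies in the gas phase. This step's reaction energy reads 10.3 kcal/mol at B3LYP-D3(BJ)/def2-SVP and 19.5 kcal/mol at ωB97M-V/def2-TZVP: a shift of +9.2 kcal/mol. Among the 493 steps counted for this class, the median shift is +8.8 kcal/mol and eight of ten fall between +7.6 kcal/mol and +10.1 kcal/mol; this step, one of those counted, lies inside that span. For a further step of this class, the estimate of the reaction energy at ωB97M-V/def2-TZVP is the value at B3LYP-D3(BJ)/def2-SVP plus 8.8 kcal/mol, allowing 1.3 kcal/mol, as far as that span reaches from the median; the margin tells how well the one level can stand in for the other in this class, not how accurate either is. Applied to this step, the rule turns 10.3 kcal/mol into 19.1 kcal/mol (plus 8.8 kcal/mol); at ωB97M-V/def2-TZVP the calculation gives 19.5 kcal/mol; 0.4 kcal/mol apart, inside the margin.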